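`CC(=O)[CH:8]=[N+:4]=[N-:9].C/[CH:2]=[N:5]/C`

The ring in which the bonds change has five atoms, C8, N4, N9, N5 and C2, and it can be read off the step as drawn: `CC(=O)[CH:8]=[N+:4]=[N-:9].C/[CH:2]=[N:5]/C>>CC(=O)[C@H:8]1[N:4]=[N:9][N:5](C)[C@H:2]1C`. C8 carries the carbonyl group and a hydrogen, C2 carries a methyl group, and N5 carries the other methyl group. Two bonds form, C8-C2 and N9-N5. C8-N4 drops to a single bond, and C2-N5 drops to a single bond. In the transition state the non-reacting carbonyl group on C8 is s-trans, with its oxygen on the side of its bond to C8 away from the double bond C8-N4. The step drawn here, read from left to right, is a 1,3-dipolar cycloaddition of a diazo compound to an imine.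

How high is the barrier of this step? Which kind of energy does that number belong to, and from which starting point is it counted? Unless something else is named, an energy here is an electronic energy at ωB97M-V/def2-TZVP on geometries from B3LYP-D3(BJ)/def2-SVP in the gas phase, and a barrier is counted from the separated molecules. The calculation gives a barrier of 24.6 kcal/mol in electronic energy above the separated molecules at ωB97M-V/def2-TZVP//B3LYP-D3(BJ)/def2-SVP in the gas phase.

Zero-point energy is the first correction, and the step then has a barrier of 26.2 kcal/mol in electronic energy with zero-point energy above the separated molecules at ωB97M-V/def2-TZVP//B3LYP-D3(BJ)/def2-SVP in the gas phase. Next comes a barrier of 25.3 kcal/mol in enthalpy above the separated molecules at ωB97M-V/def2-TZVP//B3LYP-D3(BJ)/def2-SVP in the gas phase. Free energy enters with a barrier of 39.1 kcal/mol in free energy (harmonic, 1 atm) above the separated molecules at ωB97M-V/def2-TZVP//B3LYP-D3(BJ)/def2-SVP in the gas phase. The treatment of low modes after Grimme gives each vibration an entropy between that of a harmonic oscillator and that of a free rotor, the softer the vibration, the closer to the rotor, while zero-point energy and enthalpy stay harmonic. With that treatment the step has a barrier of 39.5 kcal/mol in free energy (low modes after Grimme, 1 atm) above the separated molecules at ωB97M-V/def2-TZVP//B3LYP-D3(BJ)/def2-SVP in the gas phase. The standard state comes last. The harmonic treatment now yields a barrier of 37.2 kcal/mol in free energy (harmonic, 1 M) above the separated molecules at ωB97M-V/def2-TZVP//B3LYP-D3(BJ)/def2-SVP in the gas phase. The treatment after Grimme yields a barrier of 37.6 kcal/mol in free energy (low modes after Grimme, 1 M) above the separated molecules at ωB97M-V/def2-TZVP//B3LYP-D3(BJ)/def2-SVP in the gas phase.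

Up to here every barrier starts from the separated molecules. A second zero is the complex of the two partners, the minimum at the reactant end of the path. Moved to that zero, the count returns a barrier of 30.2 kcal/mol in electronic energy above the complex of the two partners at ωB97M-V/def2-TZVP//B3LYP-D3(BJ)/def2-SVP in the gas phase. The free-energy counterpart is a barrier of 32.3 kcal/mol in free energy (low modes after Grimme, 1 M) above the complex of the two partners at ωB97M-V/def2-TZVP//B3LYP-D3(BJ)/def2-SVP in the gas phase. How far apart do the two zeros lie? Counted from the complex of the two partners the barrier in electronic energy at B3LYP-D3(BJ)/def2-SVP in the gas phase is 8.3 kcal/mol higher than counted from the separated molecules. The depth of the complex is no sharp number here: in a double-zeta basis close partners borrow each other's basis functions, and that lowers both the complex and the transition state by a few kcal/mol against the separated molecules.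

Where does the step lead? The step shows a reaction energy of -9.6 kcal/mol in electronic energy between the minima at the two ends of the path at B3LYP-D3(BJ)/def2-SVP in the gas phase. The same path carries a reaction energy of -15.1 kcal/mol in electronic energy between the minima at the two ends of the path at ωB97M-V/def2-TZVP//B3LYP-D3(BJ)/def2-SVP in the gas phase.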